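The bonds to be broken in `COCC[C@:7]1([Cl:1])[N:6]=[N:5]1>>COCC[C:7][Cl:1].[N:6]#[N:5]` are C7-N6 and C7-N5, and the drawing shows no new bond between atoms that were apart. As drawn, from left to right, this step is a loss of dinitrogen from a diazirine to a carbene. The reactant contains a three-membered ring made of one carbon and two nitrogens. Its carbon, C7, carries four single bonds: one to N6, one to N5, one to the chlorine Cl1 and one to a methylene group of an open chain. That chain continues through a second methylene group to an ether oxygen, and the oxygen bears a methyl group. C7 itself bears no hydrogen. N6 and N5 are joined to each other by a double bond, and each nitrogen has C7 as its one other neighbour, with no hydrogen and no substituent on either of them. The reactant carries no formal charge on any atom. The open chain has no labelled atom, and none of its bonds stands among those that change; no hydrogen moves in this step, and no second reactant takes part. One molecule gives two. With both of its bonds to nitrogen gone, C7 is a neutral carbon bearing two substituents, Cl1 and the intact chain, and the ring no longer exists. N6 and N5 leave as a separate neutral molecule, drawn with a triple bond between them. Electronic energies in the gas phase, barriers from the reactant at its lowest located minimum; both levels on geometries from B3LYP-D3(BJ)/def2-SVP. +1.6 kcal/mol: by so much this step's barrier moves from B3LYP-D3(BJ)/def2-SVP, 34.1 kcal/mol, to ωB97M-V/def2-TZVP, 35.7 kcal/mol. Among the 56 steps of its class computed alike the median move is +1.3 kcal/mol; between -0.2 kcal/mol and +2.7 kcal/mol lie eight of ten: this step lies inside that span. For a next step of this class computed alike: add the class's median to the barrier at B3LYP-D3(BJ)/def2-SVP and allow for 1.5 kcal/mol: in eight of ten or more of these steps the sum lay that near the barrier at ωB97M-V/def2-TZVP. On this step itself 34.1 kcal/mol with the median added gives 35.4 kcal/mol, 0.3 kcal/mol from the 35.7 kcal/mol at ωB97M-V/def2-TZVP: within that allowance; with nothing added the two barriers lie 1.6 kcal/mol apart; this step is itself among the 56 steps counted.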